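`CC(C)(C)[C:1]([CH+]/[CH:8]=[CH:6]/F)=[CH2:5]`

Which bonds have to be made and broken, among C5-C6, C5-C1 and C8-C6, in `CC(C)(C)[C:1]([CH+]/[CH:8]=[CH:6]/F)=[CH2:5]>>CC(C)(C)[C+:1]1C=[CH:8][C@H:6](F)[CH2:5]1`, and how high is the barrier of this step? The step drawn here, read from left to right, is a 4 pi electrocyclic ring closure of a pentadienyl cation.

The one bond to make is C5-C6, between the two ends of the carbon chain; no bond breaks outright. C5-C1 drops to a single bond, and C8-C6 drops to a single bond. The reactant is an open chain of five carbons, in the sequence C5, C1, an unlabelled carbon, C8, C6. C5 is a methylene end, bonded to C1 by a double bond and carrying two hydrogens. C1 carries a tert-butyl group and no hydrogen. The unlabelled carbon in the middle of the chain carries one hydrogen and, as drawn, the positive formal charge. It is joined by single bonds to C1 and to C8. C8 carries one hydrogen and is bonded to C6 by a double bond, drawn trans. C6 is the other end of the chain and carries one hydrogen and one fluorine atom. Fluorine and tert-butyl are the two substituents of the chain, and neither stands on the middle carbon.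

In the product, C5-C6 closes a five-membered carbocycle of C1, the unlabelled carbon, C8, C6 and C5. A new double bond joins the unlabelled carbon to C8, the positive formal charge stands on C1, which keeps its tert-butyl group, and C6, now a stereocentre drawn with one configuration, bears fluorine, hydrogen, C8 and C5.

Gas phase, electronic energies, barriers from the reactant at its lowest located minimum; the geometries come from B3LYP-D3(BJ)/def2-SVP. This step's barrier is 9.1 kcal/mol at B3LYP/def2-SVP and 7.7 kcal/mol at B3LYP-D3(BJ)/def2-SVP: it moves by -1.4 kcal/mol. In its class, 188 steps computed alike, the same change comes to -1.3 kcal/mol in the median and to between -2.4 kcal/mol and -0.2 kcal/mol in eight of ten: this step lies inside that span. For a next step of this class computed alike: add the class's median to the barrier at B3LYP/def2-SVP and allow for 1.1 kcal/mol: in eight of ten or more of these steps the sum lay that near the barrier at B3LYP-D3(BJ)/def2-SVP. For this step the sum is 7.8 kcal/mol and the barrier at B3LYP-D3(BJ)/def2-SVP 7.7 kcal/mol: 0.1 kcal/mol apart, within the allowance; taken as it is, the barrier at B3LYP/def2-SVP misses that at B3LYP-D3(BJ)/def2-SVP by 1.4 kcal/mol; this step is itself among the 188 steps counted.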